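`C1CC1C[C:2](=[O:4])[CH2:5][SiH3:8]`

The bonds to make and break, Si8-O4 and Si8-C5, stand between the labelled atoms of `C1CC1C[C:2](=[O:4])[CH2:5][SiH3:8]>>C1CC1C[C:2]([O:4][SiH3:8])=[CH2:5]`. The step drawn here, read from left to right, is a 1,3-shift of a silyl group from carbon to oxygen. The left-hand molecule is a ketone: C2 is the carbonyl carbon, double-bonded to O4. C2 also carries C5, a methylene carbon with two hydrogens, and C5 holds the silyl group through Si8, a silicon with three hydrogens. The other substituent on C2 is a methylene linker. That linker ends in a three-membered carbon ring. The right-hand molecule is a silyl enol ether: O4 is bonded to C2 and to Si8, and C5 is a terminal methylene end, double-bonded to C2. Si8-O4 is the new bond. Si8-C5 is lost. C5-C2 rises to a double bond, and C2-O4 drops to a single bond. Only the level of the energy changes: the geometries are those of B3LYP-D3(BJ)/def2-SVP; a reaction energy is the difference between the reactant and the product, each at its lowest located minimum; the energies are electronic, in the gas phase. This step's reaction energy reads -5.5 kcal/mol at B3LYP/def2-SVP and -5.2 kcal/mol at B3LYP-D3(BJ)/def2-SVP; the shift is +0.3 kcal/mol. In this class, with 203 steps counted, the median shift is +1.4 kcal/mol and eight of ten fall between +0.2 kcal/mol and +2.8 kcal/mol; this step is among those counted and lies inside that span. With a further step of this class in hand, add 1.4 kcal/mol to the value at B3LYP/def2-SVP, and the result estimates its reaction energy at B3LYP-D3(BJ)/def2-SVP, with a margin of 1.4 kcal/mol (how far the span above reaches from its median); the margin tells how well the one level can stand in for the other in this class, not how accurate either is. Applied to this step, the rule turns -5.5 kcal/mol into -4.1 kcal/mol (plus 1.4 kcal/mol), against -5.2 kcal/mol at B3LYP-D3(BJ)/def2-SVP; the difference, 1.1 kcal/mol, is inside the margin.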